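`CC(=O)[N-:5]/[N+:3](C)=[N:8]/C.COC[CH:7]=[CH2:6]`

Two bonds have to be made, N8-C7 and N5-C6, and the drawing shows where: `CC(=O)[N-:5]/[N+:3](C)=[N:8]/C.COC[CH:7]=[CH2:6]>>COC[C@H:7]1[N:8](C)[N:3](C)[N:5](C(C)=O)[CH2:6]1`.

The step drawn here, read from left to right, is a 1,3-dipolar cycloaddition of an azimine to an alkene.

The dipole is `C/[N:8]=[N+:3](\C)[N-:5]C(C)=O`, a chain of three nitrogens running N5, N3, N8. N5 carries the formal negative charge and an acetyl group. N3, the middle atom, carries the formal positive charge and a methyl group, and a double bond joins it to N8 as drawn. N8 carries the second methyl group. The alkene is `[CH2:6]=[CH:7]COC`, allyl methyl ether. C6 is its methylene end, and C7 is the inner alkene carbon, with one hydrogen and the methoxymethyl group. The product is `COC[C@@H:7]1[CH2:6][N:5](C(C)=O)[N:3](C)[N:8]1C`, one molecule built on a five-membered ring of three nitrogens and two carbons. The nitrogen with the acetyl group takes the methylene end, and the nitrogen with the methyl group takes the carbon with the methoxymethyl group. No bond is drawn as lost outright. N8-N3 drops to a single bond, and C7-C6 drops to a single bond. The product side shows no formal charges, and each of the three nitrogens has three single bonds. C7 becomes a stereocentre, drawn with one definite configuration.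

In this class two molecules become one; each reaction energy is the difference between the separate, relaxed molecules of the two sides: what the product side has, less what the reactant side has; the level is B3LYP-D3(BJ)/def2-SVP in the gas phase, for geometries and harmonic frequencies too; free energies are for ideal gases at 298.15 K, each species at 1 atm. A correction of +19.0 kcal/mol leads from this step's reaction energy of -47.5 kcal/mol in electronic energy to -28.5 kcal/mol in free energy. The entropy term alone comes to +15.0 kcal/mol: the product is one molecule where two moved and turned freely, and that motion is now vibration; the remaining +4.0 kcal/mol of the correction comes from zero-point energy and thermal enthalpy. For the 22,021 computed steps of whatever class in which two molecules become one, the largest with 28 non-hydrogen atoms, the corrections centre on a median of +18.1 kcal/mol, with four in five between +16.1 kcal/mol and +19.7 kcal/mol; where no class is known, add 18.1 kcal/mol to the electronic reaction energy and keep a margin of 2.0 kcal/mol. That margin comes from the classes counted, most of them cycloadditions, and does not hold for every class: many steps that join two molecules add only about 15 kcal/mol. The 232 steps counted for this class have their median correction at +19.0 kcal/mol, and four in five of the corrections lie between +17.4 kcal/mol and +19.8 kcal/mol; this step lies inside that range. To estimate the reaction energy in free energy of a further step of this class, add 19.0 kcal/mol to its electronic reaction energy and allow 1.6 kcal/mol, as far as that range reaches from the median; a margin here is on the correction alone, not on the reaction energy's own accuracy. For this step the coarser estimate is -29.4 kcal/mol, the computed value -28.5 kcal/mol: 0.9 kcal/mol away, inside the coarser rule's margin of 2.0 kcal/mol. With the class's median, -47.5 kcal/mol plus 19.0 kcal/mol, the estimate for this step, -28.5 kcal/mol, meets the computed value to the tenth; of the two the class's rule lands nearer.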